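`O=[CH:3][NH:9]C[CH:7]=[O:2]`

Which bonds have to be made and broken among C3, N9, C7 and O2 in `O=[CH:3][NH:9]C[CH:7]=[O:2]>>O=[CH:3][O:2][C@H:7]1C[NH:9]1`? A carbon-nitrogen bond forms, a carbon-oxygen bond forms, a carbon-nitrogen bond breaks and a carbon-oxygen double bond becomes a single bond: this pattern the step shares with the other members of its class, steps that start from one molecule, all from two public data sets, all recomputed at one level. The class takes in which changing bonds share an atom and leaves out all else in a structure; in size the members go up to 9 non-hydrogen atoms. Start with the reactant. It is one open chain with two carbonyl groups, an amide at one end and an aldehyde at the other. What sits at C3? It is the formyl carbon of the amide: it bears one hydrogen, a doubly bonded oxygen that carries no label, and N9. N9 bears one hydrogen and a methylene group, and that methylene links it to C7. C7 is the aldehyde carbon, with one hydrogen and its double bond to O2. Here is the change, bond by bond: N9-C3 breaks, C7-N9 forms, O2-C7 drops to a single bond, and O2-C3 forms. At the saddle point C3, N9, C7 and O2 form a ring of four atoms. What is new in the product? A ring of three atoms: C7, the methylene carbon and N9. C3 now bears O2 in a formate ester, C7 carries that oxygen as a substituent on the ring, and N9 is the ring nitrogen with its hydrogen. Both barriers count from the minimum at the reactant end of the path, at B3LYP-D3(BJ)/def2-SVP in the gas phase, with geometries and harmonic frequencies of that level; in this class one molecule passes through the saddle point. A barrier with zero-point energy is the electronic barrier plus the change in the energy that vibrations retain at absolute zero. This step's barrier: 68.8 kcal/mol in electronic energy, 68.0 kcal/mol with zero-point energy; the correction is -0.8 kcal/mol. Four in five of 104 counted steps of the class show a correction from -3.2 kcal/mol to -0.8 kcal/mol, median -1.8 kcal/mol; this step's correction lies at the upper end of that range. For a further step of the class: its electronic barrier less 1.8 kcal/mol, margin 1.4 kcal/mol: enough in at least four of five counted steps. What the median correction gives here, 67.0 kcal/mol, misses the computed 68.0 kcal/mol by 1.0 kcal/mol: inside the margin.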